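What could the forecaster see? It had the structures, the bonds that change, the level and the medium. It had no number of the calculation. I start where it started. The step as drawn is `c1ccc([CH2:3][S:6][S@@:5](C2CCC2)=[O:8])cc1>>C1CC([S:5][OH:8])C1.c1ccc([CH:3]=[S:6])cc1`. As drawn, from left to right, this step is a syn elimination of a thiosulfinate over five centres, giving a thiocarbonyl compound and a sulfenic acid.

I read the left side. C3 carries a phenyl ring and H3, and it is bonded to S6. S6 is bonded to S5. S5 carries O8 and a cyclobutyl ring. Now the right side. O8 holds the former H3, and S5 keeps O8 and the cyclobutyl ring. C3 and S6 leave with the phenyl ring as the thiocarbonyl compound. So H3-O8 forms, while H3-C3 and S6-S5 break. C3-S6 rises to a double bond. S5-O8 drops to a single bond. I count the reacting atoms: H3, C3, S6, S5, O8. That is a ring of five atoms at the transition state.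

Now the forecaster's reasoning. The forecaster reasoned that O8 would act as an internal base toward H3. It thought the phenyl ring should support the new double bond and soften H3-C3. It reasoned that a weak S6-S5 bond should ease the cost of the step, and that the poor carbon-sulfur pi bond would add to it. The forecaster judged that both products would be high in energy. It inferred that the step should be endergonic, and that the saddle point should sit past the midpoint. It expected H3-C3 to be stretched considerably and H3-O8 to be fairly short already. It guessed one figure for the barrier and one for each of these two lengths. It expected a late transition state.

I leave the forecast and go to the calculation. The optimised saddle point has a single imaginary frequency of 1326i cm-1. What moves in that mode? H3-C3 makes up 51% of the stretching of the three forming and breaking bonds in the imaginary mode, and H3-O8 makes up 49% of the stretching of the three forming and breaking bonds in the imaginary mode. And the sulfur pair? S6-S5 makes up 0% of the stretching of the three forming and breaking bonds in the imaginary mode.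

I start on the carbon side. The path opens with H3-C3 measuring 1.10 Å at the reactant end of the path and reaches H3-C3 measuring 1.36 Å at the transition state. The forecast of 1.38 Å for H3-C3 proved 0.02 Å too long, which counts as a hit. Now the oxygen side. The saddle point has H3-O8 measuring 1.24 Å, on the way to H3-O8 measuring 0.98 Å at the product end of the path. The blind forecast of 1.22 Å for H3-O8 at the transition state proved 0.02 Å too short, which counts as a hit. The sulfur pair goes from S6-S5 measuring 2.21 Å at the reactant end of the path to S6-S5 measuring 2.55 Å at the transition state. The saddle point also carries an angle H3-C3-S6-S5 of 3° at the transition state.

How far has each bond come? The charges are IAO charges and the bond orders are of Wiberg's kind, in the IAO basis, at B3LYP-D3(BJ)/def2-SVP. At the saddle point I find a bond order of 0.44 for H3-O8 at the transition state, a bond order of 0.44 for H3-C3 and a bond order of 0.44 for S6-S5. The other pair shows a bond order of 1.31 for C3-S6 and a bond order of 1.10 for S5-O8. Now the charges on the oxygen. The reactant end has a charge of -0.82 e on O8 at the reactant end of the path, and the saddle point has a charge of -0.65 e on O8 at the transition state. The sulfur that bears it starts with a charge of 0.95 e on S5 at the reactant end of the path and reaches a charge of 0.69 e on S5 at the transition state.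

I turn to progress. H3-O8 has covered 53% of the way to its product bond order, and H3-C3 has covered 56% of the way to its product bond order. S6-S5 has covered 48% of the way to its product bond order. H3-C3 and H3-O8 are about equally far along at the transition state. The step carries a synchronicity of 0.96 at the transition state. On average the three forming and breaking bonds stand at 52% of their change in bond order at the transition state. The blind forecast that the transition state would be late does not hold: the saddle point is central.

The energy comes at the end. Unless the sentence names something else, read every energy as free energy (harmonic, 1 atm) at ωB97M-V/def2-TZVP on geometries from B3LYP-D3(BJ)/def2-SVP in the gas phase and every barrier as measured from the minimum at the reactant end of the path. For the whole step I get a reaction energy of 12.8 kcal/mol at ωB97M-V/def2-TZVP//B3LYP-D3(BJ)/def2-SVP in the gas phase, in free energy (harmonic, 1 atm), between the minima at the two ends of the path. Now the climb to the saddle point. One set of structures, the saddle point and the minima on both sides as optimised at B3LYP-D3(BJ)/def2-SVP, gives a barrier in free energy (harmonic, 1 atm) above the minimum at the reactant end of the path in the gas phase of 11.9 kcal/mol at B3LYP-D3(BJ)/def2-SVP, 16.3 kcal/mol at M06-2X/6-311+G(d,p), 16.9 kcal/mol at M06-2X/6-31G(d), 11.9 kcal/mol at PBE0-D3(BJ)/def2-SVP and 23.2 kcal/mol at ωB97M-V/def2-TZVP. The blind forecast of 32.0 kcal/mol for the barrier in free energy (harmonic, 1 atm) above the minimum at the reactant end of the path at ωB97M-V/def2-TZVP//B3LYP-D3(BJ)/def2-SVP in the gas phase proved 8.8 kcal/mol too high.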